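Let us put the step on the board: `COc1ccc(-c2cc[c:5](-[c:1]3[n:8][o:3][c:4](=O)[o:9]3)cn2)cc1>>COc1ccc(-c2cc[c:5]([N:8]=[C:1]=[O:9])cn2)cc1.O=[C:4]=[O:3]`. The bonds come straight off the drawing: C5-C1 breaks, N8-O3 breaks, C4-O9 breaks, and C5-N8 forms. On the product side C1-O9 gains double-bond character in the isocyanate, and O3-C4 rises to a double bond in the carbon dioxide.

The step drawn here, read from left to right, is a loss of carbon dioxide from a dioxazolone to an isocyanate (the Lossen type).

Let us walk around the drawing once. The reactant carries a five-membered ring on its pyridine, and the methoxyphenyl group stands at the far end of that pyridine. The drawn changes all lie at the ring and at its point of attachment. C5 starts out bonded to C1 and ends bonded to N8. C1 keeps N8 and O9 as neighbours, and C4 keeps O3.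

So we have our questions for the board. How high is the saddle point between these two ends? When we write that height down as one number, what does the number depend on? Does it move if we keep every geometry and change only the way the energy is worked out? Does it move if we surround the molecule with a continuum medium?

We need a convention before any number goes up. Unless something else is named, an energy here is an electronic energy at ωB97M-V/def2-TZVP on geometries from B3LYP-D3(BJ)/def2-SVP in the gas phase, and a barrier is counted from the reactant at its lowest located minimum. On that footing, the step has a barrier of 44.7 kcal/mol in electronic energy above the reactant at its lowest located minimum at ωB97M-V/def2-TZVP//B3LYP-D3(BJ)/def2-SVP in the gas phase.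

Now we hold the saddle point and both minima fixed and change only the energy method. Side by side, the barrier in electronic energy above the reactant at its lowest located minimum in the gas phase, always with the saddle point and the minima on both sides as optimised at B3LYP-D3(BJ)/def2-SVP, comes to 41.5 kcal/mol at B3LYP-D3(BJ)/def2-SVP, 40.3 kcal/mol at B3LYP-D3(BJ)/6-31G(d), 52.4 kcal/mol at M06-2X/6-31G(d), 42.8 kcal/mol at ωB97X-D/6-311+G(d,p) and 44.7 kcal/mol at ωB97M-V/def2-TZVP.

Let us measure these from the level that made the geometries. Our opening entry is this one: set against B3LYP-D3(BJ)/def2-SVP, B3LYP-D3(BJ)/6-31G(d)//B3LYP-D3(BJ)/def2-SVP lowers the barrier, counted from the reactant at its lowest located minimum, by 1.2 kcal/mol, both in electronic energy in the gas phase. The next entry goes like this: set against B3LYP-D3(BJ)/def2-SVP, M06-2X/6-31G(d)//B3LYP-D3(BJ)/def2-SVP raises the barrier, counted from the reactant at its lowest located minimum, by 10.9 kcal/mol, both in electronic energy in the gas phase. We close the comparison with one further line: set against B3LYP-D3(BJ)/def2-SVP, ωB97X-D/6-311+G(d,p)//B3LYP-D3(BJ)/def2-SVP raises the barrier, counted from the reactant at its lowest located minimum, by 1.3 kcal/mol, both in electronic energy in the gas phase.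

Now we bring in the surrounding medium. Going from the gas phase to a conductor-like polarizable continuum model of acetonitrile at B3LYP-D3(BJ)/def2-SVP, in electronic energy, moves the barrier, counted from the reactant at its lowest located minimum, by 0.8 kcal/mol, which counts as about the same, and going from the gas phase to the SMD (solvation model based on density) continuum model of acetonitrile at B3LYP-D3(BJ)/def2-SVP, in electronic energy, moves the barrier, counted from the reactant at its lowest located minimum, by 1.0 kcal/mol, which counts as about the same. The second solvent gets both treatments too: going from the gas phase to a conductor-like polarizable continuum model of toluene at B3LYP-D3(BJ)/def2-SVP, in electronic energy, moves the barrier, counted from the reactant at its lowest located minimum, by 0.4 kcal/mol, which counts as about the same, and going from the gas phase to the SMD (solvation model based on density) continuum model of toluene at B3LYP-D3(BJ)/def2-SVP, in electronic energy, moves the barrier, counted from the reactant at its lowest located minimum, by 0.4 kcal/mol, which counts as about the same.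

Where does the step lead us, then?

The step has a reaction energy in electronic energy between the minima at the two ends of the path at ωB97M-V/def2-TZVP//B3LYP-D3(BJ)/def2-SVP in the gas phase that comes to -40.4 kcal/mol. The path shows a reaction energy in electronic energy between the minima at the two ends of the path at B3LYP-D3(BJ)/def2-SVP in the gas phase that comes to -45.6 kcal/mol.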